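`C/[CH:4]=[CH:8]/[CH2:3][SiH:5](C)C`

Start with what sits on the reacting atoms. C4 is an alkene carbon carrying a methyl group and one hydrogen. The other alkene carbon, C8, carries one hydrogen and is bonded to the methylene carbon C3. C3 holds two hydrogens and is bonded to Si5, and Si5 carries two methyl groups and one hydrogen of its own. The double bond between C4 and C8 is drawn trans. The whole reaction as drawn: `C/[CH:4]=[CH:8]/[CH2:3][SiH:5](C)C>>C[C@@H:4]([CH:8]=[CH2:3])[SiH:5](C)C`. As drawn, from left to right, this step is a 1,3-silyl shift of an allylsilane.

The reactant is a four-carbon chain with its double bond between the second and third carbons and a silyl group on the end carbon, C3. Four atoms take part in the bond changes: C4, C8, C3 and Si5. Two of the changes are at silicon: the Si5-C3 bond breaks and the Si5-C4 bond forms. The other two are in the carbon chain: C8-C4 drops to a single bond and C3-C8 rises to a double bond. The hydrogen and the two methyl groups on Si5 stay on silicon, and the methyl group on C4 stays on that carbon. No atom leaves and none comes in, so the two drawn molecules are isomers. New in the product is a terminal vinyl group, made of C8 and the methylene end C3, and C4 now bears the methyl group, one hydrogen, C8 and Si5. Those are four different substituents, and the product is drawn with one definite configuration at C4.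

Electronic energies in the gas phase, barriers from the reactant at its lowest located minimum; both levels on geometries from B3LYP-D3(BJ)/def2-SVP. 53.0 kcal/mol at B3LYP/def2-SVP, 51.4 kcal/mol at B3LYP-D3(BJ)/def2-SVP: this step's barrier moves by -1.6 kcal/mol between the two. The 138 steps of its class computed alike show -1.6 kcal/mol in the median for that change, eight of ten between -2.6 kcal/mol and -0.4 kcal/mol: this step lies inside that span. Add the class's median to a barrier at B3LYP/def2-SVP: in eight of ten or more of these steps the sum lay within 1.2 kcal/mol of the barrier at B3LYP-D3(BJ)/def2-SVP; on a next step of the class allow for as much. For this step too the sum came within the allowance: 51.4 kcal/mol, 0.0 kcal/mol from its barrier at B3LYP-D3(BJ)/def2-SVP; with nothing added the two barriers lie 1.6 kcal/mol apart; this step is one of the 138 steps counted.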